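On the board we have `C[Si](C)(C)[C:1]#[CH:9].C1CO[BH:8]O1>>C[Si](C)(C)/[CH:1]=[CH:9]/[B:8]1OCCO1`. Let us read the left side group by group. C1 carries the trimethylsilyl group, and C9, at the other end of the triple bond, carries a lone hydrogen. B8 belongs to a five-membered ring, bonded to both of its oxygens, and it carries H8. Now the right side. B8 stands on C9, the carbon with no silicon on it, while the former H8 stands on C1, next to the trimethylsilyl group. So two new bonds form, C9-B8 and C1-H8, and B8-H8 breaks. C9-C1 is drawn triple on the left and double on the right.

The step drawn here, read from left to right, is a hydroboration of an alkyne by a free monomeric borane, boron and hydrogen adding to one side over four centres.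

The saddle point and the minima on both sides are optimised at B3LYP-D3(BJ)/def2-SVP in the gas phase. Every other level we take up today is a single-point energy on those same structures. What do we want to ask of them? How high does the saddle point stand above the separated molecules, how much energy does the whole step release, and how far do those numbers differ from level to level?

Unless the sentence names something else, read every energy as electronic energy at B3LYP-D3(BJ)/def2-SVP in the gas phase and every barrier as measured from the separated molecules. We begin with the level that produced the structures, where the calculation finds a barrier of 32.9 kcal/mol at B3LYP-D3(BJ)/def2-SVP in the gas phase, in electronic energy, above the separated molecules. For the whole step, the same level has a -44.6 kcal/mol reaction energy at B3LYP-D3(BJ)/def2-SVP in the gas phase, in electronic energy, between the separate, relaxed molecules of the two sides.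

Now we take away the dispersion term and keep the basis set. Here the saddle point comes out with a barrier of 38.5 kcal/mol at B3LYP/def2-SVP//B3LYP-D3(BJ)/def2-SVP in the gas phase, in electronic energy, above the separated molecules. The two ends of the step are separated by a -40.2 kcal/mol reaction energy at B3LYP/def2-SVP//B3LYP-D3(BJ)/def2-SVP in the gas phase, in electronic energy, between the separate, relaxed molecules of the two sides. What does the dispersion term do to the barrier? At B3LYP-D3(BJ)/def2-SVP, in electronic energy, the D3(BJ) dispersion term lowers the barrier, counted from the separated molecules, by 5.6 kcal/mol.

Next we change the functional and stay on the same basis set. The single points on our structures yield a barrier of 31.5 kcal/mol at ωB97X-D/def2-SVP//B3LYP-D3(BJ)/def2-SVP in the gas phase, in electronic energy, above the separated molecules. For the ends of the step we write down a -46.1 kcal/mol reaction energy at ωB97X-D/def2-SVP//B3LYP-D3(BJ)/def2-SVP in the gas phase, in electronic energy, between the separate, relaxed molecules of the two sides. Going from B3LYP-D3(BJ)/def2-SVP to ωB97X-D/def2-SVP//B3LYP-D3(BJ)/def2-SVP, in electronic energy in the gas phase, lowers the barrier, counted from the separated molecules, by 1.4 kcal/mol.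

That leaves the basis set, and we keep this functional for the last entry on the board. The saddle point now stands at a barrier of 35.3 kcal/mol at ωB97X-D/6-311+G(d,p)//B3LYP-D3(BJ)/def2-SVP in the gas phase, in electronic energy, above the separated molecules. The step as a whole comes to a -42.6 kcal/mol reaction energy at ωB97X-D/6-311+G(d,p)//B3LYP-D3(BJ)/def2-SVP in the gas phase, in electronic energy, between the separate, relaxed molecules of the two sides. Going from B3LYP-D3(BJ)/def2-SVP to ωB97X-D/6-311+G(d,p)//B3LYP-D3(BJ)/def2-SVP, in electronic energy in the gas phase, raises the barrier, counted from the separated molecules, by 2.4 kcal/mol.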